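The bonds to be made and broken are read off `[H]/N=C(\C)[C:5](=C)/[C:9](=[CH:3]\C)[NH2:7]>>[H]/N=C(\C)[C:5](=C)[CH:3](C)[C-:9]=[NH2+:7]`: C5-C3 forms and C9-C5 breaks. C5 keeps its methylene end and its other substituent, a carbon bearing a methyl group and a double bond to nitrogen, and shifts from C9 to the neighbouring C3. In the same step C9-C3 drops to a single bond and C9-N7 rises to a double bond. As drawn, the product has C9 with two neighbours and a formal negative charge, and N7 with a formal positive charge. The saddle point and the minima on both sides were optimised at B3LYP-D3(BJ)/def2-SVP in the gas phase, and every other level here is a single point on those geometries. At the saddle point three of the four labelled atoms form a ring, and a bond that changes lies outside it. How high is the saddle point above the reactant, what does the step cost as a whole, and how far do these numbers differ from level to level? Barriers are counted from the minimum at the reactant end of the path; unless something else is named they are given in electronic energy, in the gas phase, at B3LYP-D3(BJ)/def2-SVP. For the climb to the saddle point, the calculation gives a barrier of 64.9 kcal/mol in electronic energy above the minimum at the reactant end of the path at B3LYP-D3(BJ)/def2-SVP in the gas phase. The step as a whole carries a 38.5 kcal/mol reaction energy in electronic energy between the minima at the two ends of the path at B3LYP-D3(BJ)/def2-SVP in the gas phase. The first single point keeps the basis set of the optimisation and yields a barrier of 64.9 kcal/mol in electronic energy above the minimum at the reactant end of the path at B3LYP/def2-SVP//B3LYP-D3(BJ)/def2-SVP in the gas phase. For the whole step it yields a 38.4 kcal/mol reaction energy in electronic energy between the minima at the two ends of the path at B3LYP/def2-SVP//B3LYP-D3(BJ)/def2-SVP in the gas phase. And against the geometry's own level? Going from B3LYP-D3(BJ)/def2-SVP to B3LYP/def2-SVP//B3LYP-D3(BJ)/def2-SVP, in electronic energy in the gas phase, moves the barrier, counted from the minimum at the reactant end of the path, by 0.1 kcal/mol, which counts as about the same. The next single point brings a new basis set as well, and the climb comes out as a barrier of 64.6 kcal/mol in electronic energy above the minimum at the reactant end of the path at M06-2X/def2-TZVP//B3LYP-D3(BJ)/def2-SVP in the gas phase. The whole step then stands at a 37.1 kcal/mol reaction energy in electronic energy between the minima at the two ends of the path at M06-2X/def2-TZVP//B3LYP-D3(BJ)/def2-SVP in the gas phase. Going from B3LYP-D3(BJ)/def2-SVP to M06-2X/def2-TZVP//B3LYP-D3(BJ)/def2-SVP, in electronic energy in the gas phase, moves the barrier, counted from the minimum at the reactant end of the path, by 0.2 kcal/mol, which counts as about the same. The remaining single point uses that basis set again and arrives at a barrier of 65.8 kcal/mol in electronic energy above the minimum at the reactant end of the path at ωB97M-V/def2-TZVP//B3LYP-D3(BJ)/def2-SVP in the gas phase. Its value for the whole step is a 34.9 kcal/mol reaction energy in electronic energy between the minima at the two ends of the path at ωB97M-V/def2-TZVP//B3LYP-D3(BJ)/def2-SVP in the gas phase. Going from B3LYP-D3(BJ)/def2-SVP to ωB97M-V/def2-TZVP//B3LYP-D3(BJ)/def2-SVP, in electronic energy in the gas phase, moves the barrier, counted from the minimum at the reactant end of the path, by 1.0 kcal/mol, which counts as about the same.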